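`N#CC/[CH:1]=[S+:9]/[O-:5].C[C:4]#[C:3]Br>>C[C:4]1=[C:3](Br)[O:5][S:9][C@H:1]1CC#N`

`N#CC/[CH:1]=[S+:9]/[O-:5].C[C:4]#[C:3]c1ccoc1>>C[C:4]1=[C:3](c2ccoc2)[O:5][S:9][C@H:1]1CC#N`

The two reactions drawn here belong to one class: read from left to right, each is a 1,3-dipolar cycloaddition of a sulfine (a thiocarbonyl oxide) to an alkyne.

Both the bromo member and the 3-furyl member start from one and the same sulfine: C1 carries a hydrogen and a cyanomethyl group and is double-bonded to S9, which carries the oxygen O5. S9 bears the formal positive charge and O5 the formal negative charge. The partner in each case is an internal alkyne, with a methyl group on C4 and the varied group on C3. The bond changes are the same in both reactions. Two new bonds form, C1-C4 and O5-C3, joining the two ends of the sulfine, C1 and O5, to the two alkyne carbons. C1-S9 drops to a single bond, and C4-C3 goes from a triple bond to a double bond. No bond breaks outright.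

The one change from member to member is the group on C3: a bromine atom in the bromo member, a 3-furyl group in the 3-furyl member, attached through a carbon of its ring. C3 is itself a reacting atom, and the new bond O5-C3 forms right there. Each product is a neutral five-membered ring running C1, S9, O5, C3, C4, with a double bond between C3 and C4 and the cyanomethyl group on C1.

The energies at both levels rest on the geometries optimised at B3LYP-D3(BJ)/def2-SVP; all barriers here are electronic energies in the gas phase; both members' barriers are counted from the separated molecules; gaps of 1.0 kcal/mol or less are left uncalled.

The barriers at M06-2X/def2-TZVP are 24.1 kcal/mol for the bromo member and 23.0 kcal/mol for the 3-furyl member: the 3-furyl member has the lower barrier, by 1.1 kcal/mol.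

At ωB97M-V/def2-TZVP one finds a barrier of 23.5 kcal/mol for the bromo member and of 22.4 kcal/mol for the 3-furyl member: the 3-furyl member has the lower barrier, by 1.1 kcal/mol.

Going from M06-2X/def2-TZVP to ωB97M-V/def2-TZVP, the barrier of the bromo member moves by -0.6 kcal/mol, that of the 3-furyl member by -0.6 kcal/mol; the gap, the 3-furyl member's barrier less the bromo member's, stays at -1.1 kcal/mol: unchanged to the tenth.

Over 566 counted pairs, made of 461 reactions of this class, by size, the median move is 0.6 kcal/mol for a barrier and 0.2 kcal/mol for a gap, and eight gaps of ten move by 0.5 kcal/mol or less; among the 259 pairs with a called gap at M06-2X/def2-TZVP the order is the same at ωB97M-V/def2-TZVP for 251, the other way round for none and too close to call for 8; this pair is one of those counted.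

When a further pair of the class is taken up, the gap at ωB97M-V/def2-TZVP is usually found within 0.5 kcal/mol of the gap at M06-2X/def2-TZVP; a barrier by itself moves by 0.6 kcal/mol in the median, at least twice as far as a gap (0.2 kcal/mol); these numbers leave aside how near either level comes to the truth.

Here the gap moves by 0.0 kcal/mol, which is within the allowance of 0.5 kcal/mol; the pair's order holds: the 3-furyl member has the lower barrier at M06-2X/def2-TZVP and at ωB97M-V/def2-TZVP.

How often such an estimate holds was counted on some computed cases of the class; for further cases it may hold less often.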